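`Fc1ccccc1[C:6]#[N+:5][O-:2].COC[C:1]#[CH:9]>>COC[c:1]1[c:6](-c2ccccc2F)[n:5][o:2][cH:9]1`

`Fc1ccccc1[C:6]#[N+:5][O-:2].C1CC1[C:1]#[CH:9]>>Fc1ccccc1-[c:6]1[n:5][o:2][cH:9][c:1]1C1CC1`

One class holds both reactions shown: taken from left to right as drawn, either one is a 1,3-dipolar cycloaddition of a nitrile oxide to an alkyne.

The methoxymethyl member and the cyclopropyl member have the same nitrile oxide on the left-hand side and a ring of five atoms on the right-hand side. In that nitrile oxide, C6 carries a fluorophenyl ring, with fluorine on the ring position next to the point of attachment, and is joined by a triple bond to N5. N5 bears the positive formal charge and is bonded to O2, which bears the negative one. Beside the nitrile oxide stands a terminal alkyne, with its triple bond between C1 and C9 and a hydrogen on C9. The right-hand side is one neutral molecule, whose ring runs C1, C6, N5, O2, C9. Two bonds form, C6-C1 and O2-C9, and these are the bonds that the left-hand side lacks. The carbon-nitrogen and carbon-carbon triple bonds of the left-hand side are gone, with C6 still bonded to N5 and C1 still bonded to C9 inside the ring. The one group that is changed is methoxymethyl in the methoxymethyl member and cyclopropyl in the cyclopropyl member. On the left-hand side it sits on the alkyne carbon C1, and on the right-hand side on the same atom, now a ring carbon bonded to C6 and C9: on both sides directly on an atom whose bonds change.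

Lower means more negative or less positive, and a lower member is named only where the two differ by more than 1.0 kcal/mol; the four reaction energies are electronic energies, computed at B3LYP-D3(BJ)/def2-SVP; in the solvent model no structure is relaxed again: reactants and products stand as optimised in the gas phase; a reaction energy is, for both members, the difference between the separate, relaxed molecules of the two sides, left-hand side subtracted from right-hand side.

Taken in the gas phase, the reaction energy is -81.8 kcal/mol in the methoxymethyl member's case and -78.8 kcal/mol in the cyclopropyl member's: the methoxymethyl member is lower in reaction energy by 3.0 kcal/mol.

For the reaction energy in a conductor-like polarizable continuum model of acetonitrile the calculation returns -80.2 kcal/mol for the methoxymethyl member and -76.7 kcal/mol for the cyclopropyl member: the methoxymethyl member is lower in reaction energy by 3.5 kcal/mol.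

Run the cyclopropyl member's reaction forwards and the methoxymethyl member's backwards, on paper: the energy of that exchange is the cyclopropyl member's reaction energy less the methoxymethyl member's.

As the medium changes, the methoxymethyl member's reaction energy shifts by +1.6 kcal/mol, the cyclopropyl member's by +2.1 kcal/mol; the difference was +3.0 kcal/mol and becomes +3.5 kcal/mol: a change of 0.5 kcal/mol.

In this class, where 245 pairs of 172 reactions are counted, this change of medium shifts a reaction energy by 2.1 kcal/mol and the difference within a pair by 0.4 kcal/mol, median sizes; in eight pairs out of ten the difference changes by at most 0.9 kcal/mol; a lower member can be named in the gas phase in 156 pairs: in the conductor-like model of acetonitrile the same member is lower in 139, the other in none, and the call is too close in 17; this pair is one of the pairs counted for the class.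

If a pair is a new one of this class, carry the difference in the gas phase over unchanged; eight times out of ten the difference in the conductor-like model of acetonitrile lies within 0.9 kcal/mol of that; the ranking is kept in 139 of 156 ranked pairs; single reaction energies are shifted at least twice as much, 2.1 kcal/mol against 0.4 kcal/mol in the median; the 0.9 kcal/mol reflects how the differences scatter, not how accurate the continuum model is.

This pair: a change of 0.5 kcal/mol in the difference, within the 0.9 kcal/mol that covers eight pairs in ten; the ranking is the same both times: the methoxymethyl member lies lower in the gas phase and in the conductor-like model of acetonitrile.

How often such an estimate holds was counted on some computed cases of the class; for further cases it may hold less often.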